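Let us begin with what the forecaster could see and what it could not. It had the structures, the bonds that change, the level and the medium. It had no number of the calculation, and at this point neither do you. Here is the reaction as drawn: `CN(C)[N:7]([CH3:3])[CH3:4].[O:6]=[CH2:2]>>CN(C)[N:7]=[CH2:4].[CH3:2][O:6][CH3:3]`. Partner A is `CN(C)[N:7]([CH3:3])[CH3:4]`, which bears C3, C4, N7 and H4, and partner B is `[CH2:2]=[O:6]`, which bears C2 and O6.

Take the labels one at a time, as you would at the board. H4 sits on C4, and C3 is the methyl carbon on N7. On the other side, O6 is doubly bonded to C2. What happens to these atoms? H4 moves from C4 to C2, and C3 moves from N7 to O6. Two bonds form, C2-H4 and C3-O6. Two bonds break, H4-C4 and C3-N7. C4-N7 rises to a double bond, and C2-O6 drops to a single bond. The dimethylamino group on N7 stays where it is. Count the reacting atoms at the transition state and you reach a ring of six atoms: C2, H4, C4, N7, C3 and O6.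

What did the forecaster make of this? The forecaster pictured H4 arriving at C2 as a hydride and C3 settling on O6 in one movement. The forecaster reasoned that a saturated carbon moving between two heteroatoms must pass through a five-coordinate geometry with both partial bonds long and weak. It expected that feature alone to push the barrier above that of an ordinary hydride transfer. The forecaster thought the substituents would do little to help. It reasoned that the dimethylamino group could lend some push to the departing hydrogen, but that nothing would assist the methyl transfer. It judged that partner B would offer no special activation of O6 toward a detaching methyl carbon. The forecaster concluded that the transition state should be central. It expected C3-N7 to be long and partly broken, and H4-C4 should be stretched.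

Now to the calculation. The level is ωB97M-V/def2-TZVP//B3LYP-D3(BJ)/def2-SVP in the gas phase and the energies are given in electronic energy, unless something else is named; a barrier is counted from the separated molecules. How do the two ends of the reaction compare? Between them lies a reaction energy in electronic energy between the separate, relaxed molecules of the two sides at ωB97M-V/def2-TZVP//B3LYP-D3(BJ)/def2-SVP in the gas phase that comes to 0.1 kcal/mol.

What does it cost to get each partner ready? Partner A takes 138.5 kcal/mol of electronic energy to distort partner A into its transition-state shape at B3LYP-D3(BJ)/def2-SVP in the gas phase. Partner B takes 38.5 kcal/mol of electronic energy to distort partner B into its transition-state shape at B3LYP-D3(BJ)/def2-SVP in the gas phase. Against those costs stands an electronic interaction energy of -101.5 kcal/mol between the two distorted partners at the transition state at B3LYP-D3(BJ)/def2-SVP in the gas phase. The 138.5 kcal/mol of electronic energy to distort partner A, the 38.5 kcal/mol of electronic energy to distort partner B and the electronic interaction energy of -101.5 kcal/mol between them add up to the barrier of 75.5 kcal/mol in electronic energy above the separated molecules at B3LYP-D3(BJ)/def2-SVP in the gas phase. The number to hold on to for this case is a barrier of 83.2 kcal/mol in electronic energy above the separated molecules at ωB97M-V/def2-TZVP//B3LYP-D3(BJ)/def2-SVP in the gas phase. The blind forecast of 56.0 kcal/mol for the barrier in electronic energy above the separated molecules at ωB97M-V/def2-TZVP//B3LYP-D3(BJ)/def2-SVP in the gas phase came out 27.2 kcal/mol too low.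

Now you can look at the geometry. What of the bond that gives up the hydrogen? The path has H4-C4 measuring 1.10 Å at the reactant end of the path and H4-C4 measuring 2.43 Å at the transition state. The forecast of 1.35 Å for H4-C4 came out 1.08 Å too short. On the methyl side, the optimised structures have C3-N7 measuring 1.46 Å at the reactant end of the path and C3-N7 measuring 1.99 Å at the transition state. The forecast of 2.10 Å for C3-N7 came out 0.11 Å too long, which counts as a hit. Then come the forming bonds, with C2-H4 measuring 1.13 Å beside C2-H4 measuring 1.11 Å at the product end of the path. The other one shows C3-O6 measuring 2.10 Å at the transition state beside C3-O6 measuring 1.40 Å at the product end of the path.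

Which way does charge travel? By bond order is meant the Wiberg bond order in the IAO basis, by charge the IAO charge, at B3LYP-D3(BJ)/def2-SVP. The gap from the HOMO of partner A to the LUMO of partner B at B3LYP-D3(BJ)/def2-SVP, 3.7 eV, is smaller than the gap from the HOMO of partner B to the LUMO of partner A at B3LYP-D3(BJ)/def2-SVP, 8.9 eV. Partner A has given up 0.56 e of charge at the transition state, and partner B has taken up 0.56 e of charge at the transition state. Look at C2 in partner B: it goes with a charge of 0.14 e on C2 at the reactant end of the path and a charge of -0.13 e on C2 at the transition state. Its neighbour has a charge of -0.40 e on O6 at the reactant end of the path and a charge of -0.59 e on O6 at the transition state.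

What do the bond orders tell you? The bond order of H4-C4 at the transition state, 0.03, is smaller than that of C3-N7, 0.46. The bond order of C3-O6 at the transition state, 0.40, is smaller than that of C2-H4, 0.90. The two bonds whose order changes show a C4-N7 bond order of 1.72 at the transition state and a C2-O6 bond order of 1.12.

And the motion at the saddle point? The structure has a single imaginary frequency of 560i cm-1. Of the stretching of the four forming and breaking bonds in the imaginary mode, C3-N7 makes up 69%. Of the stretching of the four forming and breaking bonds in the imaginary mode, C3-O6 makes up 28%.

How does the path run? The path runs in two stages through a single transition state, with no minimum between them. Along the path H4-C4 and C2-H4 change together, and along the path H4-C4 changes before C3-N7.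

How far has each bond come? H4-C4 has covered 97% of the way to its product bond order at the transition state, and C2-H4 has covered 95% of the way to its product bond order. C3-N7 has covered 55% of the way to its product bond order, and C3-O6 has covered 40% of the way to its product bond order. The four forming and breaking bonds have made 72% of their change in bond order on average. The blind forecast that the transition state would be central does not hold: the transition state is late.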